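What could the forecaster see, and what not? It had the structures, the bonds that change, the level and the medium; it had no length, no bond order and no energy from the calculation. The step as drawn is `CO[C:9]1=[C:8](C)[C@@H:11]2[CH:7]=[CH:6][C@H:10]1[C:3](=O)[O:1]2>>O=[C:3]=[O:1].CO[c:9]1[cH:10][cH:6][cH:7][cH:11][c:8]1C`. The step drawn here, read from left to right, is a retro-Diels-Alder loss of carbon dioxide from the bicyclic adduct of a 2-pyrone and an alkyne.

What can be read off the drawing? The reactant holds a six-membered carbon ring with two double bonds, C9-C8 and C6-C7. C9 carries the methoxy group and C8 the methyl group. Across the ring, C10 is bonded to C3, C3 to O1 and O1 to C11, and C3 also bears a doubly bonded oxygen. Two bonds break, C10-C3 and C11-O1. C3 and O1 leave as carbon dioxide, and the carbon ring ends as a benzene ring with the methoxy and methyl groups on neighbouring carbons.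

From these structures the forecaster reasoned that the new aromatic ring and the small, stable gas would make the step strongly exothermic, and it concluded that the transition state would be early. It mistakenly assumed that the methoxy group on C9 should stabilise partial positive character on C10 as C10-C3 stretches, but that group sits on the middle carbon of the allyl unit and donates to C8, not to C10. The forecaster expected C10-C3 to be clearly longer than C11-O1 at the transition state. It thought that the aromatic driving force would bring the barrier down, and it judged that the methoxy and methyl groups would ease the step slightly.

Each of those claims needs its own test, and the first thing to know is how far the atoms of each breaking bond have moved apart. Take the carbon-carbon bridge. The optimised structures have C10-C3 measuring 1.55 Å at the reactant end of the path and C10-C3 measuring 1.68 Å at the transition state. The forecast of 2.25 Å for C10-C3 came out 0.57 Å too long.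

The carbon-oxygen bridge needs the same check. The computed geometries show C11-O1 measuring 1.47 Å at the reactant end of the path and C11-O1 measuring 1.92 Å at the transition state. The forecast of 2.02 Å for C11-O1 came out 0.10 Å too long, which counts as a hit.

A distance alone leaves a further measure to define. By bond order is meant the Wiberg bond order in the IAO basis, by charge the IAO charge, at B3LYP-D3(BJ)/def2-SVP. What bonding is left in the two bridges at the saddle point? The bond order of C11-O1 at the transition state, 0.46, is smaller than that of C10-C3, 0.73.

And what of the ring, which has to be reworked in the same step? The two drawn double bonds appear with a C6-C7 bond order of 1.78 at the transition state and a C9-C8 bond order of 1.54. Around C10 the calculation has a C10-C6 bond order of 1.06 and a C10-C9 bond order of 1.04. Around C11 it has a C7-C11 bond order of 1.12 and a C11-C8 bond order of 1.19. The departing fragment has an O1-C3 bond order of 1.37.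

Snapshots of single bonds still leave open where the saddle point stands on the way from reactant to products. That calls for each bond's progress. C10-C3 stands at 20% of its change in bond order, and C11-O1 stands at 48% of its change in bond order. The two breaking bonds have made 34% of their change in bond order on average. The blind forecast that the transition state would be early holds: the saddle point is early.

Does the sequence of events along the path need a closer look? Along the path C10-C3 lags behind C11-O1. How many stages are there? Along the path the bonds change in one stage.

What remains is the energy, and the careful question comes ahead of the value: what is an energy here counted from? Unless something else is named, an energy here is an electronic energy at ωB97M-V/def2-TZVP on geometries from B3LYP-D3(BJ)/def2-SVP in the gas phase, and a barrier is counted from the minimum at the reactant end of the path. The step as a whole comes to a -50.2 kcal/mol reaction energy in electronic energy between the minima at the two ends of the path at ωB97M-V/def2-TZVP//B3LYP-D3(BJ)/def2-SVP in the gas phase.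

How high is the pass on that route? The path has to cross a 15.0 kcal/mol barrier in electronic energy above the minimum at the reactant end of the path at ωB97M-V/def2-TZVP//B3LYP-D3(BJ)/def2-SVP in the gas phase. The blind forecast of 26.0 kcal/mol for the barrier in electronic energy above the minimum at the reactant end of the path at ωB97M-V/def2-TZVP//B3LYP-D3(BJ)/def2-SVP in the gas phase came out 11.0 kcal/mol too high.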